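`C[C@:1]12[CH:8]=[CH:2][C@H:10]([CH2:7][CH2:9]1)[C:3]([N+](=O)[O-])=[C:5]2C(F)(F)F`

Given that C1-C9 and C10-C7 have to break, what are the molecules on each side of `C[C@:1]12[CH:8]=[CH:2][C@H:10]([CH2:7][CH2:9]1)[C:3]([N+](=O)[O-])=[C:5]2C(F)(F)F>>C[c:1]1[cH:8][cH:2][cH:10][c:3]([N+](=O)[O-])[c:5]1C(F)(F)F.[CH2:7]=[CH2:9]`, and what happens to the bonds around these atoms?

The step drawn here, read from left to right, is a retro-Diels-Alder loss of an alkene from a bicyclooctadiene to an arene.

The reactant `C[C@:1]12[CH:8]=[CH:2][C@H:10]([CH2:7][CH2:9]1)[C:3]([N+](=O)[O-])=[C:5]2C(F)(F)F` has two bridgehead carbons, C1 and C10, joined by three bridges of two carbons each. In the first bridge, C8 and C2 are linked by a double bond, with C8 on C1 and C2 on C10. In the second, C5 and C3 are linked by a double bond, with C5 on C1 and C3 on C10. C5 carries the trifluoromethyl group and C3 the nitro group. The third bridge is saturated: two methylene groups, C9 on C1 and C7 on C10.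

At the bridgeheads, C1 carries a methyl group and C10 a hydrogen atom. The methylene carbons C7 and C9 carry two hydrogen atoms each.

C1-C9 breaks and C10-C7 breaks, which detaches the saturated bridge as one molecule, ethene `[CH2:7]=[CH2:9]`. In that molecule C7-C9 rises to a double bond. No bond forms between atoms that are apart in the reactant.

The other product, `C[c:1]1[cH:8][cH:2][cH:10][c:3]([N+](=O)[O-])[c:5]1C(F)(F)F`, is an arene with a six-membered carbon ring bearing three neighbouring substituents, the trifluoromethyl group standing between the methyl and the nitro group. C1-C8, C1-C5, C2-C10 and C10-C3, drawn single in the reactant, gain double-bond character as bonds of this ring. C8-C2 and C3-C5, drawn double in the reactant, become ring bonds of the arene as well.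

The geometries come from B3LYP-D3(BJ)/def2-SVP and stay the same at both levels; by reaction energy is meant the difference between the separate, relaxed molecules of the two sides; the comparison is of electronic energies in the gas phase.

This step's reaction energy is 1.4 kcal/mol at M06-2X/def2-TZVP and 5.2 kcal/mol at ωB97M-V/def2-TZVP: the reaction energy shifts by +3.8 kcal/mol.

Over 174 counted steps of this class, the median shift is +3.3 kcal/mol and eight of ten fall between +2.9 kcal/mol and +3.8 kcal/mol; this step, one of those counted, lies at the upper end of that span.

For a further step in this class, the estimate of the reaction energy at ωB97M-V/def2-TZVP is the value at M06-2X/def2-TZVP plus 3.3 kcal/mol, give or take 0.5 kcal/mol, that span's farthest reach from its median; such a margin covers the move from one level to the other and says nothing of the error left at the second.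

Worked on this step, 1.4 kcal/mol plus 3.3 kcal/mol makes 4.7 kcal/mol; at ωB97M-V/def2-TZVP the calculation gives 5.2 kcal/mol, 0.5 kcal/mol away, inside the margin; taken over unchanged, the value at M06-2X/def2-TZVP would lie 3.8 kcal/mol from the one at ωB97M-V/def2-TZVP.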